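`C/[C:5](=[N:7]\CC#N)[O:3][c:4]1ccccc1`

C4-N7 forms and C4-O3 breaks on the atoms labelled in this reaction: `C/[C:5](=[N:7]\CC#N)[O:3][c:4]1ccccc1>>C[C:5]([N:7](CC#N)[c:4]1ccccc1)=[O:3]`. As drawn, from left to right, this step is a Chapman rearrangement.

The left side is one molecule, an aryl imidate. The imidate carbon, C5, carries a methyl group, a single bond to O3 and a double bond to N7. O3 links C5 to C4, a carbon of a phenyl ring that has no other substituent, and both ortho positions of that ring carry hydrogen. N7 carries a cyanomethyl group, a methylene carbon with a cyano group on it. The right side is also one molecule, an amide and an isomer of the left side. C4-N7 is the new bond on the product side and C4-O3 is gone: C4 passes from O3 to N7. O3-C5 rises to a double bond, which makes O3 a carbonyl oxygen with C5 as its one partner. C5-N7 drops to a single bond. N7 now has three single bonds, to the carbonyl carbon C5, to the ring carbon C4 and to the methylene carbon.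

Electronic energies in the gas phase are used throughout; one set of geometries, optimised at B3LYP-D3(BJ)/def2-SVP, serves both levels; each reaction energy is taken between the reactant and the product, each at its lowest located minimum. This step's reaction energy reads -17.6 kcal/mol at M06-2X/def2-TZVP and -18.8 kcal/mol at ωB97M-V/def2-TZVP: the reaction energy shifts by -1.2 kcal/mol. Within the class, over 151 counted steps, the shift has its median at -1.2 kcal/mol; -1.7 kcal/mol to -0.7 kcal/mol holds eight of ten; among those counted, this step lies inside that span. As to a further step of the class, take 1.2 kcal/mol off its reaction energy at M06-2X/def2-TZVP to estimate the one at ωB97M-V/def2-TZVP, with a margin of 0.5 kcal/mol, as far as that span reaches from the median; it is the shift's spread that the margin measures: how near either level comes to the true value is another matter. On this step -17.6 kcal/mol less 1.2 kcal/mol gives -18.8 kcal/mol, which is the value computed at ωB97M-V/def2-TZVP to the tenth.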